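How high is the barrier when this alkyne and this sulfur partner close a ring, and how far does that figure depend on the surroundings?

Start with the groups on the reacting atoms, which can be read straight off the drawings. In `COC(=O)[C:9]#[C:8]C(F)(F)F` the triple bond C8-C9 has a trifluoromethyl group on C8 and an ester group on C9, and the ester's carbonyl carbon is joined directly to C9. The other partner, `[CH2:1]=[S+:5][O-:7]`, is a chain of three heavy atoms: the methylene carbon C1, double-bonded to S5, and O7, single-bonded to S5. As drawn, S5 carries the formal positive charge and O7 the formal negative one, and C1 and O7 are the two ends of the chain.

Now the change itself: `[CH2:1]=[S+:5][O-:7].COC(=O)[C:9]#[C:8]C(F)(F)F>>COC(=O)[C:9]1=[C:8](C(F)(F)F)[CH2:1][S:5][O:7]1`. Read the right-hand side atom by atom. C1 is bonded to C8 and O7 is bonded to C9, so the two ends of the chain have joined the two alkyne carbons. The methylene carbon therefore stands on the carbon with the trifluoromethyl group, and the oxygen on the carbon with the ester group. Walk round the product, `COC(=O)[C:9]1=[C:8](C(F)(F)F)[CH2:1][S:5][O:7]1`: C9, C8, C1, S5, O7 and back to C9 make a ring of five atoms. Two bonds form, C1-C8 and O7-C9. The formal charges on S5 and O7 are gone in the product, and C9 and C8 are joined by a double bond inside the ring. At the transition state the reacting atoms form a ring of five atoms. That much the structures give; how high the barrier stands comes from the calculation.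

No structure was relaxed in a solvent: each number there rests on single points at the gas-phase geometries and is set against the gas phase; energies are electronic, at B3LYP-D3(BJ)/def2-SVP, the barrier counted from the complex of the two partners; 0.5 kcal/mol or less counts as about the same. For the closure of this ring the calculation finds a barrier of 14.3 kcal/mol in the gas phase. In the conductor-like model acetonitrile lowers the barrier by 1.0 kcal/mol and toluene lowers it by 0.5 kcal/mol: the second counts as about the same as in the gas phase. In SMD acetonitrile lowers the barrier by 1.5 kcal/mol and toluene lowers it by 1.1 kcal/mol. Between the conductor-like model and SMD the barrier differs most for toluene: by 0.6 kcal/mol, SMD's being the lower. By charge is meant the IAO charge. The labelled atoms are the methylene carbon C1, the sulfur S5 and the oxygen O7 on one side and the alkyne carbons C8 and C9 on the other: C1-C8 and O7-C9 form, C1-S5 drops to a single bond, and C8-C9 goes from triple to double as drawn. The labelled atoms bear 0.29 e less charge, whatever its sign, at the transition state than at the reactant end of the path. In every 100 steps computed alike whose labelled atoms bear over 0.10 e less charge, signs aside, at the transition state, acetonitrile in the conductor-like model lowers the barrier in 30, raises it in 35 and leaves it about the same in 35: this step belongs to the 30 with the lower barrier; in SMD acetonitrile lowers this step's barrier.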